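We start with what sits on the reacting atoms in `N#C[C:9]([CH:6]=[CH2:1])=[CH2:2].C1CC1[CH:7]=[S:8]>>N#C[C:9]1=[CH:6][CH2:1][S:8][C@H:7](C2CC2)[CH2:2]1`. On the left we have a chain of four carbons with two methylene ends, C1 and C2. The cyano group stands on C9, an inner carbon of that chain and the direct neighbour of C2. The other inner carbon, C6, carries a hydrogen and sits next to C1. So the two ends of the chain carry no group of their own, and the cyano group stands one bond away from C2 and two bonds away from C1. The partner is small: C7 is double-bonded to S8, and C7 also carries a hydrogen and the cyclopropyl ring.

Reading across the arrow, two bonds form, C2-C7 and C1-S8, and a ring of six atoms closes in the product, with sulfur and C7 as neighbours in it. C7-S8 drops to a single bond. C2-C9 and C6-C1 each drop to a single bond, and C9-C6 rises to a double bond, which leaves the cyano group on a doubly bonded ring carbon.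

As drawn, from left to right, this step is a hetero-Diels-Alder reaction of a diene with a thiocarbonyl compound.

The saddle point and the minima on both sides are optimised at B3LYP-D3(BJ)/def2-SVP, and every other level we look at is a single point on those structures. At the saddle point the reacting atoms form a ring of six atoms, and the shape is endo, with the cyclopropyl group as the reference group. Two questions stand on the board. How high is the barrier to this step, and what is its reaction energy? And how far does each number differ from one level to the next on the very same structures?

Unless the sentence names something else, read every energy as electronic energy at B3LYP-D3(BJ)/def2-SVP in the gas phase and every barrier as measured from the separated molecules. For the step on the board, the calculation finds a 4.9 kcal/mol barrier in electronic energy above the separated molecules at B3LYP-D3(BJ)/def2-SVP in the gas phase. The step as a whole has a reaction energy of -40.4 kcal/mol in electronic energy between the separate, relaxed molecules of the two sides at B3LYP-D3(BJ)/def2-SVP in the gas phase.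

We begin the single points with the level that keeps the basis set we already have, B3LYP/def2-SVP. The saddle point now stands at a 15.3 kcal/mol barrier in electronic energy above the separated molecules at B3LYP/def2-SVP//B3LYP-D3(BJ)/def2-SVP in the gas phase. For the whole step we write down a reaction energy of -32.5 kcal/mol in electronic energy between the separate, relaxed molecules of the two sides at B3LYP/def2-SVP//B3LYP-D3(BJ)/def2-SVP in the gas phase. In electronic energy in the gas phase, the change from B3LYP-D3(BJ)/def2-SVP to B3LYP/def2-SVP//B3LYP-D3(BJ)/def2-SVP raises the barrier, counted from the separated molecules, by 10.4 kcal/mol.

Now we change the basis set as well and go to M06-2X/def2-TZVP. On the same structures we find a 10.6 kcal/mol barrier in electronic energy above the separated molecules at M06-2X/def2-TZVP//B3LYP-D3(BJ)/def2-SVP in the gas phase. The step as a whole comes to a reaction energy of -40.6 kcal/mol in electronic energy between the separate, relaxed molecules of the two sides at M06-2X/def2-TZVP//B3LYP-D3(BJ)/def2-SVP in the gas phase. In electronic energy in the gas phase, the change from B3LYP-D3(BJ)/def2-SVP to M06-2X/def2-TZVP//B3LYP-D3(BJ)/def2-SVP raises the barrier, counted from the separated molecules, by 5.7 kcal/mol.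

The next level, ωB97M-V/def2-TZVP, shares that basis set. On those geometries we arrive at an 11.4 kcal/mol barrier in electronic energy above the separated molecules at ωB97M-V/def2-TZVP//B3LYP-D3(BJ)/def2-SVP in the gas phase. Beside it on the board goes a reaction energy of -42.5 kcal/mol in electronic energy between the separate, relaxed molecules of the two sides at ωB97M-V/def2-TZVP//B3LYP-D3(BJ)/def2-SVP in the gas phase. In electronic energy in the gas phase, the change from B3LYP-D3(BJ)/def2-SVP to ωB97M-V/def2-TZVP//B3LYP-D3(BJ)/def2-SVP raises the barrier, counted from the separated molecules, by 6.5 kcal/mol.

The final level on our board brings a basis set of its own, ωB97X-D/6-311+G(d,p). Here the saddle point stands at an 11.5 kcal/mol barrier in electronic energy above the separated molecules at ωB97X-D/6-311+G(d,p)//B3LYP-D3(BJ)/def2-SVP in the gas phase. For the whole step we note a reaction energy of -41.9 kcal/mol in electronic energy between the separate, relaxed molecules of the two sides at ωB97X-D/6-311+G(d,p)//B3LYP-D3(BJ)/def2-SVP in the gas phase. In electronic energy in the gas phase, the change from B3LYP-D3(BJ)/def2-SVP to ωB97X-D/6-311+G(d,p)//B3LYP-D3(BJ)/def2-SVP raises the barrier, counted from the separated molecules, by 6.6 kcal/mol.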